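Start with what is drawn. In `CN(C)[C:7]([O:6][C@H:1](CC#N)[CH:5]=[CH2:2])=[CH2:8]`, C7 carries a dimethylamino group, the oxygen O6 and the methylene end C8. O6 is tied to C1, and C1 bears a cyanomethyl group and the vinyl unit made of C5 and C2. To reach `CN(C)[C:7](=[O:6])[CH2:8][CH2:2]/[CH:5]=[CH:1]\CC#N`, C8-C2 forms and O6-C1 breaks. C7-O6 rises to a double bond and C1-C5 rises to a double bond. C8-C7 drops to a single bond and C5-C2 drops to a single bond. The reacting atoms make a ring of six at the transition state, and its shape is a boat.

The forecaster reasoned that the lone pair of the dimethylamino group would push C8 toward C2 and would ease the loss of the bond at oxygen. It thought that the cyanomethyl group would mostly look on. The forecaster expected the boat to cost several units above a chair path of this kind. For the energy of reaction, the forecaster argued that the new amide carbonyl should pay well. It expected the cis alkene to trim the gain a little.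

One convention comes before any energy: unless something else is named, an energy here is an electronic energy at ωB97M-V/def2-TZVP on geometries from B3LYP-D3(BJ)/def2-SVP in the gas phase, and a barrier is counted from the reactant at its lowest located minimum. For this saddle point the calculation finds a barrier of 27.7 kcal/mol in electronic energy above the reactant at its lowest located minimum at ωB97M-V/def2-TZVP//B3LYP-D3(BJ)/def2-SVP in the gas phase. On the height of the climb, the blind forecast of 29.0 kcal/mol for the barrier in electronic energy above the reactant at its lowest located minimum at ωB97M-V/def2-TZVP//B3LYP-D3(BJ)/def2-SVP in the gas phase was 1.3 kcal/mol too high, which counts as a hit. The two sides of the equation are separated by a reaction energy of -34.0 kcal/mol in electronic energy between the separate, relaxed molecules of the two sides at ωB97M-V/def2-TZVP//B3LYP-D3(BJ)/def2-SVP in the gas phase. The blind forecast of -22.0 kcal/mol for the reaction energy in electronic energy between the separate, relaxed molecules of the two sides at ωB97M-V/def2-TZVP//B3LYP-D3(BJ)/def2-SVP in the gas phase was 12.0 kcal/mol too high.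

Now the kind of energy. With the vibrations at rest counted in, the same saddle point shows a barrier of 26.7 kcal/mol in electronic energy with zero-point energy above the reactant at its lowest located minimum at ωB97M-V/def2-TZVP//B3LYP-D3(BJ)/def2-SVP in the gas phase. The thermal terms lead to a barrier of 26.3 kcal/mol in enthalpy above the reactant at its lowest located minimum at ωB97M-V/def2-TZVP//B3LYP-D3(BJ)/def2-SVP in the gas phase. The free energy of activation is the free energy of the transition state minus that of the reactant. The same saddle point then has a barrier of 27.7 kcal/mol in free energy (harmonic, 1 atm) above the reactant at its lowest located minimum at ωB97M-V/def2-TZVP//B3LYP-D3(BJ)/def2-SVP in the gas phase. With the soft vibrations treated separately and the standard state changed, one has a barrier of 27.3 kcal/mol in free energy (low modes after Grimme, 1 M) above the reactant at its lowest located minimum at ωB97M-V/def2-TZVP//B3LYP-D3(BJ)/def2-SVP in the gas phase.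

Next, other methods on the same geometries: the barrier in electronic energy above the reactant at its lowest located minimum in the gas phase, always with the saddle point and the minima on both sides as optimised at B3LYP-D3(BJ)/def2-SVP, comes to 21.1 kcal/mol at B3LYP-D3(BJ)/def2-SVP, 23.3 kcal/mol at B3LYP/6-31G(d), 23.8 kcal/mol at PBE0-D3(BJ)/def2-SVP, 26.4 kcal/mol at ωB97X-D/6-311+G(d,p) and 27.7 kcal/mol at ωB97M-V/def2-TZVP. Solvent models come at the end, and for the polar one, going from the gas phase to the SMD (solvation model based on density) continuum model of acetonitrile at B3LYP-D3(BJ)/def2-SVP, in electronic energy, moves the barrier, counted from the reactant at its lowest located minimum, by 0.5 kcal/mol, which counts as about the same. For the aromatic solvent, going from the gas phase to the SMD (solvation model based on density) continuum model of toluene at B3LYP-D3(BJ)/def2-SVP, in electronic energy, moves the barrier, counted from the reactant at its lowest located minimum, by 0.7 kcal/mol, which counts as about the same.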